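`[CH:3]#[N+:6][O-:9].FC(F)[C:1](C(F)(F)F)=[O:7]>>FC(F)[C@:1]1(C(F)(F)F)[O:9][N:6]=[CH:3][O:7]1`

`Cl[C:3]#[N+:6][O-:9].FC(F)[C:1](C(F)(F)F)=[O:7]>>FC(F)[C@:1]1(C(F)(F)F)[O:9][N:6]=[C:3](Cl)[O:7]1`

The two reactions shown share their class: either one, taken from left to right as drawn, is a 1,3-dipolar cycloaddition of a nitrile oxide to a carbonyl group.

The single change between the two reactions is the group on C3: the hydrogen member carries a hydrogen atom there, the chloro member a chlorine atom. On the left-hand side of each reaction stand two separate molecules. One is the nitrile oxide, with C3 triply bonded to N6 and N6 bonded to O9; N6 has a formal plus charge and O9 a formal minus charge. The other is the ketone, whose carbonyl carbon C1 is double-bonded to O7 and carries a difluoromethyl group and a trifluoromethyl group. On the right-hand side stands one uncharged molecule with a ring of five atoms, running C1, O9, N6, C3, O7 and back to C1. Two bonds form in both members: C3-O7 and O9-C1. No atom leaves, and no bond is cut outright. C3-N6, a triple bond on the left-hand side, is a double bond on the right-hand side, and O7-C1 drops to a single bond. The changed group sits directly on C3, an atom whose bonds change, on both sides. In the ring, that carbon lies between N6 and O7.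

The same structures, those optimised in the gas phase, are used in both media; right-hand side less left-hand side, taken between the separate, relaxed molecules of the two sides: that is either member's reaction energy; the reaction energies compared are electronic ones, from the single level B3LYP-D3(BJ)/def2-SVP; two reaction energies within 1.0 kcal/mol of each other are too close to call; otherwise the more negative one is named as the lower.

The hydrogen member has a reaction energy of -38.3 kcal/mol in the gas phase, the chloro member one of -45.0 kcal/mol, so that the chloro member lies 6.7 kcal/mol lower.

In a conductor-like polarizable continuum model of acetonitrile the reaction energy of the hydrogen member is -35.4 kcal/mol and that of the chloro member -41.5 kcal/mol; the difference comes to 6.1 kcal/mol, and the lower value belongs to the chloro member.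

On paper, the chloro member's reaction forwards and the hydrogen member's backwards add up to an exchange, whose energy is the chloro member's reaction energy less the hydrogen member's.

From the gas phase to the conductor-like model of acetonitrile, +2.9 kcal/mol is the shift of the hydrogen member's reaction energy and +3.5 kcal/mol that of the chloro member's; with its sign, the difference is -6.7 kcal/mol before and -6.1 kcal/mol after the change, 0.6 kcal/mol apart.

From 42 reactions of this class 42 pairs were formed and counted: signs aside, the median is 2.7 kcal/mol for a reaction energy's shift and 0.4 kcal/mol for a difference's change, and 0.7 kcal/mol bounds the change in eight pairs out of ten; ranking is possible in the gas phase for 40 pairs: in the conductor-like model of acetonitrile the ranking comes out the same in 37, opposite in none, too close to call in 3; this pair was itself counted for the class.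

Given a further pair from this class, estimate the difference in the conductor-like model of acetonitrile by the one in the gas phase; eight times out of ten the two lie within 0.7 kcal/mol; the ranking is kept in 37 of 40 ranked pairs; one reaction energy alone shifts by 2.7 kcal/mol in the median, at least double the 0.4 kcal/mol of a difference; agreement between the two settings is counted; the accuracy of the continuum model is a separate matter.

Carried over unchanged, this pair's difference would be off by 0.6 kcal/mol, within the 0.7 kcal/mol allowed; and the chloro member keeps the lower reaction energy from the gas phase to the conductor-like model of acetonitrile.

How often such an estimate holds was counted on some computed cases of the class; for further cases it may hold less often.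

With the geometries unchanged, a better level, ωB97M-V/def2-TZVP, gives gas-phase reaction energies of -44.8 kcal/mol for the hydrogen member and -52.7 kcal/mol for the chloro member.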